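The bonds to be made and broken carry their atom labels in the reaction as drawn: `C1CC1[NH2+:4][BH3-:3].CCC[CH:9]=[O:7]>>C1CC1[NH:4][BH2:3].CCC[CH2:9][OH:7]`. The step drawn here, read from left to right, is a transfer of two hydrogens from an amine borane to a carbonyl group. The amine borane is `[BH3-:3][NH2+:4]C1CC1`, with a cyclopropyl group on nitrogen N4, a formal positive charge on N4 and a formal negative charge on boron B3. Its partner, `CCC[CH:9]=[O:7]`, is butanal, whose carbonyl group consists of C9 and O7. On the product side stand `[BH2:3][NH:4]C1CC1`, an aminoborane with no formal charge on N4 or B3, and `CCC[CH2:9][OH:7]`, butanol. H4 stands on N4 on the left and on O7 on the right, so H4-N4 breaks and H4-O7 forms. H3 stands on B3 on the left and on C9 on the right, so B3-H3 breaks and H3-C9 forms. The two hydrogens start on neighbouring atoms, B3 and N4, and end on neighbouring atoms, C9 and O7. B3 carries three hydrogens on the left and two on the right, and N4 carries two on the left and one on the right. C9-O7 drops to a single bond. O7 becomes the oxygen of a hydroxyl group, and C9 becomes a methylene carbon at the end of the chain. Both reaction energies are differences between the separate, relaxed molecules of the two sides, product side less reactant side; throughout this class two molecules become two others; everything here is at B3LYP-D3(BJ)/def2-SVP in the gas phase, the geometries and harmonic frequencies too; 298.15 K, every species an ideal gas at 1 atm. The correction of this step is +2.0 kcal/mol: its reaction energy is -20.2 kcal/mol in electronic energy and -18.2 kcal/mol in free energy. By itself the entropy term is +0.5 kcal/mol: no molecule is gained or lost, so little free motion is traded for vibration or back; the remaining +1.5 kcal/mol of the correction comes from zero-point energy and thermal enthalpy. Class aside, over 2,071 computed steps in which two molecules become two others, none larger than 23 non-hydrogen atoms, the median of the corrections is +1.9 kcal/mol and four in five fall between +0.1 kcal/mol and +3.7 kcal/mol; for a step whose class is not counted, that gives: electronic reaction energy plus 1.9 kcal/mol, margin 1.8 kcal/mol. A step run backwards has the opposite correction, though, so that estimate holds only for steps like those counted. +2.2 kcal/mol is the median correction of 296 counted steps of this one class; four in five of them lie from +1.1 kcal/mol to +2.9 kcal/mol; this step's own correction lies inside that range. For a further step of the class: add 2.2 kcal/mol to its electronic reaction energy to obtain the one in free energy; margin 1.1 kcal/mol, as far as that range reaches from the median; both margins are on the correction between the two kinds of energy, neither on the level's own error. This step by the coarser rule: -18.3 kcal/mol, against -18.2 kcal/mol from the calculation, a gap of 0.1 kcal/mol, inside that rule's margin of 1.8 kcal/mol. With the class known, -20.2 kcal/mol plus 2.2 kcal/mol comes to -18.0 kcal/mol, which leaves 0.2 kcal/mol to the computed -18.2 kcal/mol, inside the class's margin of 1.1 kcal/mol; here the coarser rule comes nearer.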